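Which bonds change in the step `C[Si](C)(C)C/[C:6](=[N:1]\C)[C:3](C)=[N+:2]=[N-:4]>>C[Si](C)(C)C[c:6]1[n:1](C)[n:4][n:2][c:3]1C`, and what barrier does it have?

In the reactant `C[Si](C)(C)C/[C:6](=[N:1]\C)[C:3](C)=[N+:2]=[N-:4]`, C6 carries a trimethylsilylmethyl group and is double-bonded to N1, which bears a methyl group. C6 is also joined by a single bond to C3, which carries another methyl group and the diazo unit: C3 is double-bonded to N2, and N2 is double-bonded to the terminal N4. N2 bears the formal positive charge and N4 the formal negative charge. As drawn, from left to right, this step is a ring closure of an alpha-diazoimine to a 1,2,3-triazole.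

The atoms N1, C6, C3, N2 and N4 form an open chain, with N1 and N4 at its two ends. One bond must form to join these ends: N1-N4 forms. N1-C6 and C3-N2 each drop to a single bond, and C6-C3 gains double-bond character. The product `C[Si](C)(C)C[c:6]1[n:1](C)[n:4][n:2][c:3]1C` has a new five-membered ring made up of C6, N1, N4, N2 and C3, and it has neither of the formal charges of the reactant. N1 now bears its methyl group, C6 and N4, while N4 now has N1 and N2 as neighbours.

Geometries from B3LYP-D3(BJ)/def2-SVP; on them electronic energies in the gas phase, barriers from the reactant at its lowest located minimum. Between B3LYP-D3(BJ)/def2-SVP and B3LYP-D3(BJ)/def2-TZVP this step's barrier moves by +0.5 kcal/mol: from 8.6 kcal/mol to 9.1 kcal/mol. Its class, 80 steps computed alike, has a median of +1.0 kcal/mol for that change, with eight of ten from +0.5 kcal/mol to +1.3 kcal/mol: this step lies at the lower edge of that span. For a next step of this class computed alike, add the class's median to its barrier at B3LYP-D3(BJ)/def2-SVP and allow 0.5 kcal/mol either way for the barrier at B3LYP-D3(BJ)/def2-TZVP: the sum lay that near in eight of ten or more of the steps counted. Left as it stands, this step's 8.6 kcal/mol at B3LYP-D3(BJ)/def2-SVP lies 0.5 kcal/mol from its barrier at B3LYP-D3(BJ)/def2-TZVP; with the median added the sum reads 9.6 kcal/mol and misses by 0.5 kcal/mol: within the allowance. This step is one of the 80 steps counted.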